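Student: Given `CC/[N:6]=[C:3](\C)[O:5][C:8](=O)C#N>>CC[N:6]([C:3](C)=[O:5])[C:8](=O)C#N`, how high is the barrier, and what does the transition state look like?

Tutor: Let us begin with a forecaster who had this drawing, the bonds that change, the level and the medium, and who saw no number of the calculation. We can read the same structures. In `CC/[N:6]=[C:3](\C)[O:5][C:8](=O)C#N`, N6 is doubly bonded to C3 and carries an ethyl group. C3 also bears a methyl group and O5. O5 links C3 to C8, the carbon of a carbonyl group that also bears the cyano group. In `CC[N:6]([C:3](C)=[O:5])[C:8](=O)C#N`, N6 is bonded to the ethyl group, to C3 and to C8, and C3 has a double bond to O5. So N6-C8 forms and O5-C8 breaks, C3-O5 rises to a double bond, and C3-N6 drops to a single bond.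

The step drawn here, read from left to right, is a Mumm rearrangement.

What did the forecaster make of these structures? The forecaster pictured one concerted motion, with N6 attacking C8 as O5-C8 gave way. It reasoned that the cyano group would make C8 very electrophilic, so attack by N6 should be unusually easy. The forecaster expected a strongly exothermic step, and it reasoned that an amide-type carbonyl would be far more stable than the starting unit. Against that it judged that N6 would have to attack from an angle far from ideal. From this balance the forecaster inferred a figure for the barrier. At the saddle point it pictured C8 partly bound to both heteroatoms, and it expected the forming N6-C8 bond to be somewhat longer than the breaking O5-C8 bond. The forecaster reasoned that both bonds would be about midway despite the strong driving force, and it concluded that the transition state would be central.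

Now we can turn to the calculation, and first to its terms. The level is ωB97M-V/def2-TZVP//B3LYP-D3(BJ)/def2-SVP in the gas phase, the energies are given in electronic energy and a barrier is counted from the minimum at the reactant end of the path, unless something else is named. For the climb the calculation gives a barrier of 15.9 kcal/mol above the minimum at the reactant end of the path, in electronic energy at ωB97M-V/def2-TZVP//B3LYP-D3(BJ)/def2-SVP in the gas phase. The blind forecast of 24.0 kcal/mol for the barrier in electronic energy above the minimum at the reactant end of the path at ωB97M-V/def2-TZVP//B3LYP-D3(BJ)/def2-SVP in the gas phase came out 8.1 kcal/mol too high.

The step as a whole carries a reaction energy of -17.7 kcal/mol between the minima at the two ends of the path, in electronic energy at ωB97M-V/def2-TZVP//B3LYP-D3(BJ)/def2-SVP in the gas phase.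

Next come the geometries, one bond at a time. Start with N6-C8, the new bond. Along the computed path it has N6-C8 at 1.39 Å at the product end of the path and N6-C8 at 1.81 Å at the transition state. The forecast of 1.95 Å for N6-C8 came out 0.14 Å too long, which counts as a hit.

Then O5-C8, the bond that breaks. Here the optimised structures have O5-C8 at 1.35 Å at the reactant end of the path and O5-C8 at 1.62 Å at the transition state. The forecast of 1.85 Å for O5-C8 came out 0.23 Å too long.

A second measure of these bonds is the bond order, and the charges on the atoms can be read with it. By bond order is meant the Wiberg bond order in the IAO basis, by charge the IAO charge, at B3LYP-D3(BJ)/def2-SVP. The saddle point carries an N6-C8 bond order of 0.48 at the transition state and an O5-C8 bond order of 0.60. Around C3 the same structure has a C3-O5 bond order of 1.22 and a C3-N6 bond order of 1.58.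

Each charge is best read beside its value in the reactant. For the nitrogen the calculation has -0.29 e on N6 at the reactant end of the path and -0.23 e on N6 at the transition state. The oxygen between C3 and C8 carries -0.31 e on O5 at the reactant end of the path and -0.39 e on O5 at the transition state. The acyl carbon shows 0.52 e on C8 at the reactant end of the path and 0.48 e on C8 at the transition state.

How far have the two bonds come by the saddle point? N6-C8 has made 42% of its change in bond order, and O5-C8 has made 43% of its change in bond order. The two forming and breaking bonds have made 42% of their change in bond order on average, with a synchronicity of 0.99 at the transition state. Along the path the bonds change in one stage, and along the path O5-C8 and N6-C8 change together.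

The blind forecast that the transition state would be central holds: this is a central transition state.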